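`COc1ccc([C+]([CH:7]=[CH2:3])[CH:8]=[CH2:1])cc1`

C3-C1 is the one bond that has to be made, joining the two methylene ends. Nothing on the list breaks outright. C3-C7 drops to a single bond, and C8-C1 drops to a single bond. Note to self on the structures: the reactant `COc1ccc([C+]([CH:7]=[CH2:3])[CH:8]=[CH2:1])cc1` has a formally cationic carbon carrying the methoxyphenyl ring and two vinyl arms, C7=C3 and C8=C1. The product `COc1ccc(C2=[CH:8][CH2:1][CH2:3][CH+:7]2)cc1` is drawn as a five-membered carbon ring. In it, C8 has a double bond to the ring carbon carrying the methoxyphenyl group, and the formal positive charge stands on C7.

The saddle point and the minima on both sides were optimised at B3LYP-D3(BJ)/def2-SVP in gas phase. Every other level here is a single point on those geometries. Open questions for these notes: how high is the barrier at the geometry's own level, what does each other level give, and how far is each of those values from the geometry's own?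

Convention, once: what follows is electronic energy at B3LYP-D3(BJ)/def2-SVP in the gas phase wherever nothing else is named, with each barrier counted from the reactant at its lowest located minimum. The geometry's own level gives an 18.9 kcal/mol barrier in electronic energy above the reactant at its lowest located minimum at B3LYP-D3(BJ)/def2-SVP in the gas phase. Taking the single points in turn, M06-2X/6-31G(d) is my starting point, and it gives a 17.0 kcal/mol barrier in electronic energy above the reactant at its lowest located minimum at M06-2X/6-31G(d)//B3LYP-D3(BJ)/def2-SVP in the gas phase. Two single points remain. The calculation puts the first at a 17.1 kcal/mol barrier in electronic energy above the reactant at its lowest located minimum at ωB97X-D/def2-SVP//B3LYP-D3(BJ)/def2-SVP in the gas phase. The second comes to a 17.2 kcal/mol barrier in electronic energy above the reactant at its lowest located minimum at ωB97X-D/def2-TZVP//B3LYP-D3(BJ)/def2-SVP in the gas phase.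

Now the two ends of the step, the open cation against the closed ring. The geometry's own level gives a -2.8 kcal/mol reaction energy in electronic energy between the separate, relaxed molecules of the two sides at B3LYP-D3(BJ)/def2-SVP in the gas phase. In the same order of levels, the next entry in my notes is a -5.4 kcal/mol reaction energy in electronic energy between the separate, relaxed molecules of the two sides at M06-2X/6-31G(d)//B3LYP-D3(BJ)/def2-SVP in the gas phase. After that comes a -9.2 kcal/mol reaction energy in electronic energy between the separate, relaxed molecules of the two sides at ωB97X-D/def2-SVP//B3LYP-D3(BJ)/def2-SVP in the gas phase. The last entry for this step is a -7.4 kcal/mol reaction energy in electronic energy between the separate, relaxed molecules of the two sides at ωB97X-D/def2-TZVP//B3LYP-D3(BJ)/def2-SVP in the gas phase.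

Back to the barrier, with each single point set against the geometry's own level, in the same order as before. In electronic energy in the gas phase, the change from B3LYP-D3(BJ)/def2-SVP to M06-2X/6-31G(d)//B3LYP-D3(BJ)/def2-SVP lowers the barrier, counted from the reactant at its lowest located minimum, by 1.9 kcal/mol. Next, in electronic energy in the gas phase, the change from B3LYP-D3(BJ)/def2-SVP to ωB97X-D/def2-SVP//B3LYP-D3(BJ)/def2-SVP lowers the barrier, counted from the reactant at its lowest located minimum, by 1.8 kcal/mol. And for the last of the three, in electronic energy in the gas phase, the change from B3LYP-D3(BJ)/def2-SVP to ωB97X-D/def2-TZVP//B3LYP-D3(BJ)/def2-SVP lowers the barrier, counted from the reactant at its lowest located minimum, by 1.7 kcal/mol.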